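The bonds that have to be made and broken in `C[C:3]([CH3:2])=[CH:1][N-:8][N+:4]#[C:7]c1ccco1>>C[C:3](=[CH2:2])/[CH:1]=[N:8]\[N:4]=[CH:7]\c1ccco1` are H2-C7, which forms, and H2-C2, which breaks. The step drawn here, read from left to right, is a [1,6] shift of hydrogen from a methyl group, cis to the dipole on the far carbon of the vinyl group, to the nitrile carbon of an N-vinyl nitrile imine, giving an azine. This shift is one of two rival steps of this nitrile imine, and this calculation does not show it to beat the other, ring closure to a 4H-pyrazole.

The reactant is a neutral molecule drawn with separated formal charges: N8 carries the negative charge and N4 the positive one. C7 is bonded to N4 by a triple bond and bears a furan ring, attached through the ring carbon next to the oxygen; it has no hydrogen in the reactant. C2 is a methyl carbon on C3, and C3 bears a further methyl group and is double-bonded to C1, a carbon with one hydrogen that is bonded to N8. H2 passes from C2 to C7, and C7 in the azine carries this hydrogen beside the furan ring. C2-C3 rises to a double bond, leaving a methylene end on C3. C3-C1 drops to a single bond. C1-N8 rises to a double bond. N4-C7 is drawn triple in the reactant and double in the azine. The azine carries no formal charge.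

All barriers rest on electronic energies from B3LYP-D3(BJ)/def2-SVP; a solvent model enters by single points alone, on the geometries optimised in the gas phase; every barrier is taken from the reactant at its lowest located minimum. The barrier of this step is 25.6 kcal/mol in the gas phase, 24.3 kcal/mol in a conductor-like polarizable continuum model of acetonitrile: the change of medium shifts the barrier by -1.3 kcal/mol. With 99 steps of this class counted, the same change of medium shifts the barrier by -0.7 kcal/mol in the median, and by -1.1 kcal/mol to -0.3 kcal/mol in eight of ten; this step, itself counted, lies below that span. Where a further step of this class comes in, take 0.7 kcal/mol off its barrier in the gas phase to estimate the one in the conductor-like model of acetonitrile; the margin that goes with the estimate is 0.4 kcal/mol (so far does the span reach from its median); the margin is as wide as the shift scatters in the class and says nothing of a model's accuracy; more than half of the median shift is margin here (0.4 kcal/mol of 0.7 kcal/mol): the direction carries to a further step, the size much less so. Carried out on this step, the rule gives 25.6 kcal/mol less 0.7 kcal/mol, that is 24.9 kcal/mol; the barrier computed in the conductor-like model of acetonitrile is 24.3 kcal/mol, a distance of 0.6 kcal/mol, outside the margin; with nothing taken off the gap would be 1.3 kcal/mol.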